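`C[Si](C)(C)c1ccc(-[c:4]2[n:7][s:5][c:9](=O)[o:6]2)s1`

C4 carries a thiophene ring, and that ring bears a trimethylsilyl group. The other neighbours of C4 are N7 and O6, and N7 is joined to S5. C9 closes the heterocycle between S5 and O6, and it also bears a carbonyl oxygen. That heterocycle has five ring atoms. The step as drawn is `C[Si](C)(C)c1ccc(-[c:4]2[n:7][s:5][c:9](=O)[o:6]2)s1>>C[Si](C)(C)c1ccc([C:4]#[N+:7][S-:5])s1.O=[C:9]=[O:6]`.

The step drawn here, read from left to right, is a loss of carbon dioxide from a 1,3,4-oxathiazol-2-one to a nitrile sulfide.

C4-O6 and S5-C9 break. On the right C4 and N7 share a triple bond, and the two oxygens sit on C9 in carbon dioxide.

What may one assume before any number is in? The forecaster reasoned that stretching C4-O6 should give C4 triple-bond character toward N7. The forecaster argued that breaking S5-C9 first would put a thiolate on S5 and an acylium-like fragment on C9. Such a fragment could not become carbon dioxide while C4 still held O6. So the forecaster expected C4-O6 to change before S5-C9. The forecaster expected one stage with a single transition state and no minimum in between. That transition state should lie roughly midway along the path. The forecaster reasoned that a partly delocalised ring would need strong heating to split, and that the reactive nitrile sulfide would add to the cost. The forecaster guessed a definite figure for the barrier.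

Now to the calculation: barriers are counted from the minimum at the reactant end of the path; unless something else is named they are given in electronic energy, in the gas phase, at B3LYP-D3(BJ)/def2-SVP. By bond order is meant the Wiberg bond order in the IAO basis, by charge the IAO charge.

Take C4-O6 and S5-C9: where do they stand on the way up? 26% into the stretch of the path in which the bonds change, the electronic energy at B3LYP-D3(BJ)/def2-SVP in the gas phase stands at 25.7 kcal/mol above the minimum at the reactant end of the path; C4-O6 is 1.78 Å long (bond order 0.61), S5-C9 is 2.01 Å long (0.78).

Where does the transition state lie? The transition state comes at 48% of the stretch of the path in which the bonds change. The blind forecast that the transition state would be central does not hold: judged by how far the bond changes have come at the transition state, 61% on average (under 40% early, over 60% late), the transition state is late; the per cent of the stretch says where it lies on the way, which is another measure.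

How high is the barrier? The calculation gives a barrier of 41.4 kcal/mol in electronic energy above the minimum at the reactant end of the path at ωB97M-V/def2-TZVP//B3LYP-D3(BJ)/def2-SVP in the gas phase. The path itself has a barrier of 33.3 kcal/mol in electronic energy above the minimum at the reactant end of the path at B3LYP-D3(BJ)/def2-SVP in the gas phase. The blind forecast of 32.0 kcal/mol for the barrier in electronic energy above the minimum at the reactant end of the path at B3LYP-D3(BJ)/def2-SVP in the gas phase came out 1.3 kcal/mol too low, which counts as a hit.

Do C4-O6 and S5-C9 give way together, or one after the other? C4-O6 is half changed at 32% of the stretch of the path in which the bonds change, and S5-C9 is half changed at 49% of that stretch. At the transition state, C4-O6 is further along than S5-C9. As to the sequence, the blind forecast that C4-O6 would change before S5-C9 along the path holds: along the path C4-O6 changes before S5-C9. The forecast that the path would run in one stage holds: along the path the bonds change in one stage.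

How much of S5-C9 is left on the way down? 96% into the stretch of the path in which the bonds change, the electronic energy at B3LYP-D3(BJ)/def2-SVP in the gas phase stands at 19.3 kcal/mol above the minimum at the reactant end of the path; C4-O6 is 2.46 Å long (bond order 0.02), S5-C9 is 2.68 Å long (0.11). At 96% of that stretch the path is not yet at its end: the energy there lies 11.8 kcal/mol above the minimum at the product end of the path. The calculation has a 7.5 kcal/mol reaction energy in electronic energy between the minima at the two ends of the path at B3LYP-D3(BJ)/def2-SVP in the gas phase. B3LYP-D3(BJ)/def2-SVP puts this step's reaction energy too low: on the same geometries ωB97M-V/def2-TZVP gives +17.4 kcal/mol.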